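Only the structures were open to the forecaster, along with the bonds that change, the level and the medium. Every number of the calculation stayed hidden. So what exactly is on the page? The drawing is this: `CN(C)C(=O)c1ccc(-[c:2]2[n:9][s:8][c:5](=O)[o:1]2)o1>>CN(C)C(=O)c1ccc([C:2]#[N+:9][S-:8])o1.O=[C:5]=[O:1]`. As drawn, from left to right, this step is a loss of carbon dioxide from a 1,3,4-oxathiazol-2-one to a nitrile sulfide.

The ring holds five atoms: C2, N9, S8, C5 and O1. C5 carries an exocyclic oxygen, and C2 carries a furan ring whose far end bears the dimethylamide group. Two ring bonds break, C2-O1 and S8-C5, and no new bond forms. C5 and O1 leave with the exocyclic oxygen as carbon dioxide. In the other product, as drawn, C2 and N9 share a triple bond, N9 bears a positive charge and the terminal S8 a negative one. Three things have to be known: how high the barrier is, how long the two bonds are at the saddle point, and what that saddle point looks like.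

What could be reasoned from the drawing alone? The forecaster thought that the furan ring would delocalize positive character from the developing triple bond and lower the barrier a little. The remote dimethylamide group should blunt that help slightly. The forecaster inferred a figure for the barrier from these two effects. On the geometry, the forecaster reasoned that C5 would want to become linear and would push the sulfur away. The forecaster argued that conjugation toward C2 would keep O1 attached for longer. It expected S8-C5 to be the more elongated bond in absolute terms. The forecaster judged that the step would be endothermic but not steeply so, and that the stretching would be moderate. It concluded that the transition state should be central.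

Now each claim needs its number. What follows is electronic energy at ωB97M-V/def2-TZVP on geometries from B3LYP-D3(BJ)/def2-SVP in the gas phase wherever nothing else is named, with each barrier counted from the minimum at the reactant end of the path. Does anything interrupt the way between the two ends? The path has a single stage. The climb comes to a 44.4 kcal/mol barrier in electronic energy above the minimum at the reactant end of the path at ωB97M-V/def2-TZVP//B3LYP-D3(BJ)/def2-SVP in the gas phase. The blind forecast of 36.0 kcal/mol for the barrier in electronic energy above the minimum at the reactant end of the path at ωB97M-V/def2-TZVP//B3LYP-D3(BJ)/def2-SVP in the gas phase was 8.4 kcal/mol too low. The path closes with a reaction energy in electronic energy between the minima at the two ends of the path at ωB97M-V/def2-TZVP//B3LYP-D3(BJ)/def2-SVP in the gas phase that comes to 18.2 kcal/mol.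

Next come the two breaking bonds, one at a time, as lengths. The optimised reactant has C2-O1 measuring 1.37 Å at the reactant end of the path, and the saddle point has C2-O1 measuring 2.02 Å at the transition state. The forecast of 1.88 Å for C2-O1 was 0.14 Å too short, which counts as a hit. On the sulfur side the same two structures have S8-C5 measuring 1.80 Å at the reactant end of the path and S8-C5 measuring 2.24 Å at the transition state. The forecast of 2.40 Å for S8-C5 was 0.16 Å too long. S8-C5 is still the longer bond, but C2-O1 has stretched more, so the guess that S8-C5 would be the more elongated does not hold.

Lengths leave open how the electrons are shared at the saddle point, and two further measures are needed for that. By bond order is meant the Wiberg bond order in the IAO basis, by charge the IAO charge, at B3LYP-D3(BJ)/def2-SVP. At sulfur the calculation sets a charge of 0.35 e on S8 at the reactant end of the path against a charge of 0.10 e on S8 at the transition state. At the carbonyl carbon stand a charge of 0.37 e on C5 at the reactant end of the path and a charge of 0.52 e on C5 at the transition state. Then come a charge of -0.30 e on O1 at the reactant end of the path and a charge of -0.42 e on O1 at the transition state.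

What remains of each breaking bond? The saddle point has a C2-O1 bond order of 0.28 and an S8-C5 bond order of 0.49. In the same structure the ring also shows a C2-N9 bond order of 2.20 and a C5-O1 bond order of 1.55. How far has each breaking bond come? C2-O1 stands at 73% of its change in bond order, and S8-C5 stands at 52% of its change in bond order. C2-O1 is further along than S8-C5 at the transition state. The guess that O1 would stay attached for longer therefore does not hold. On average the two breaking bonds stand at 63% of their change in bond order at the transition state. The blind forecast that the transition state would be central does not hold: this is a late transition state.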